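`CO[C:9]([O:2][CH2:1][C:7](c1cccc(C#N)c1)=[CH2:6])=[S:8]>>CO[C:9](=[O:2])[S:8][CH2:6][C:7](c1cccc(C#N)c1)=[CH2:1]`

`COc1cccc([C:7](=[CH2:6])[CH2:1][O:2][C:9](OC)=[S:8])c1>>COc1cccc([C:7]([CH2:6][S:8][C:9](OC)=[O:2])=[CH2:1])c1`

The two reactions drawn here belong to one class: read from left to right, each is a [3,3] rearrangement of an O-allylic thiono compound to the S-allylic thiolo compound, drawn as one step.

The single change between the two structures is one substituent on the aromatic ring: the 3-cyanophenyl member carries a cyano group at the meta position of the aryl group on C7, and the 3-methoxyphenyl member carries a methoxy group there. All else in the two drawings is alike. In each reactant, C9 bears a methoxy group, a double bond to S8 and a single bond to O2; O2 is bonded to the methylene carbon C1, C1 to C7, and C7 to the aryl group and, by a double bond, to the terminal methylene C6. The atoms S8, C9, O2, C1, C7 and C6 thus make an open chain of six atoms. In both reactions the new bond S8-C6 forms and O2-C1 breaks, in the same step. C9-O2 rises to a double bond, S8-C9 drops to a single bond, C1-C7 rises to a double bond, and C7-C6 drops to a single bond. The aryl group stands on C7, which stays bonded to C1 and C6; these two neighbours are the carbons at which a bond breaks and a bond forms. The varied substituent itself stands on the aromatic ring, three bonds away from C7. Each product has S8 bonded to C6, C9 with a double bond to O2 and single bonds to S8 and its methoxy group, and a terminal methylene C1 double-bonded to C7, with the aryl group still on C7.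

The two barriers have the same kind of zero: the reactant at its lowest located minimum; the barriers are given at B3LYP-D3(BJ)/def2-SVP, in the gas phase, all of them; gaps of 1.0 kcal/mol or less are left uncalled; both kinds of energy rest on the geometries computed at B3LYP-D3(BJ)/def2-SVP, and the harmonic frequencies are computed there too; for the free energies every molecule counts as an ideal gas at 1 atm and 298.15 K.

For the 3-cyanophenyl member the barrier in electronic energy is 25.3 kcal/mol, for the 3-methoxyphenyl member it is 26.2 kcal/mol: the two lie 0.9 kcal/mol apart, too close to call.

In free energy one finds a barrier of 24.3 kcal/mol for the 3-cyanophenyl member and of 25.4 kcal/mol for the 3-methoxyphenyl member, a gap of 1.1 kcal/mol with the 3-cyanophenyl member as the lower.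

Between electronic energy and free energy the two barriers move by -1.0 kcal/mol (the 3-cyanophenyl member) and -0.8 kcal/mol (the 3-methoxyphenyl member): the gap (the 3-methoxyphenyl member's barrier less the 3-cyanophenyl member's) goes from +0.9 kcal/mol to +1.1 kcal/mol and so moves by 0.2 kcal/mol.

Taking the counted pairs of the class together, 143 pairs of 121 reactions, by size, the median move is 0.8 kcal/mol for a barrier and 0.5 kcal/mol for a gap, and eight gaps of ten move by 1.1 kcal/mol or less; the order that is called in electronic energy, in 79 pairs, stands in free energy in 61, is turned round in none and is too close to call in 18; the count takes in this pair too.

Should a further pair of this class come up, take the gap in electronic energy as the estimate of the gap in free energy, usually to within 1.1 kcal/mol; a barrier by itself moves by 0.8 kcal/mol in the median, more than a gap (0.5 kcal/mol) but less than twice as far; these numbers are on the change of the kind of energy alone, not on how true the harmonic treatment is.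

This pair's own move of the gap, 0.2 kcal/mol, lies within the 1.1 kcal/mol that covers eight cases of ten; the order of the two is too close to call in electronic energy and called in free energy, with the 3-cyanophenyl member the lower.

How often such an estimate holds was counted on some computed cases of the class; for further cases it may hold less often.

Each member's transition state is a chair; the boat paths are not compared here.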